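`COC[C@@H:2]([C:6](C)=[O:1])[SiH:8](C)C>>COC/[CH:2]=[C:6](/C)[O:1][SiH:8](C)C`

`C[C:6](=[O:1])[C@H:2](c1ccoc1)[SiH:8](C)C>>C/[C:6]([O:1][SiH:8](C)C)=[CH:2]/c1ccoc1`

Taken from left to right as drawn, the one reaction is a 1,3-shift of a silyl group from carbon to oxygen and so is the other.

Both members are built on one frame. Each left-hand side is a ketone with a methyl group on its carbonyl carbon C6, O1 double-bonded to C6, and a neighbouring carbon C2 that holds one hydrogen and a dimethylsilyl group, attached through the silicon atom Si8. Each right-hand side is a silyl enol ether made of the same atoms. In both reactions the right-hand side has a new Si8-O1 bond, and the Si8-C2 bond is lost. C2-C6 rises to a double bond, and C6-O1 drops to a single bond.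

The one group that is changed stands on C2, an atom whose bonds change. In the methoxymethyl member, C2 carries a methylene carbon, and that carbon carries the methoxy oxygen. In the 3-furyl member, C2 is bonded directly to a carbon of the furan ring. On the left-hand side each group shares C2 with Si8. On the right-hand side each group stands on C2 as one end of the C2-C6 double bond, with C6 and O1 between C2 and Si8.

The level B3LYP-D3(BJ)/def2-SVP and the gas phase are common to the four reaction energies; lower means further towards the negative; at 1.0 kcal/mol or less apart, two reaction energies are too close to call; right-hand side less left-hand side, taken between the reactant and the product, each at its lowest located minimum: that is either member's reaction energy; reactants and products keep the structures optimised at B3LYP-D3(BJ)/def2-SVP, where their harmonic frequencies are computed as well; zero-point correction means adding, for each molecule, the energy that its harmonic vibrations keep at absolute zero.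

For the reaction energy in electronic energy the calculation returns -8.0 kcal/mol for the methoxymethyl member and -11.3 kcal/mol for the 3-furyl member; the two differ by 3.3 kcal/mol, with the 3-furyl member the lower.

In the zero-point-corrected energy the reaction energy of the methoxymethyl member is -7.6 kcal/mol and that of the 3-furyl member -11.1 kcal/mol: the 3-furyl member is lower in reaction energy by 3.5 kcal/mol.

On paper, the 3-furyl member's reaction forwards and the methoxymethyl member's backwards add up to an exchange, whose energy is the 3-furyl member's reaction energy less the methoxymethyl member's.

The shifts from electronic energy to the zero-point-corrected energy are +0.4 kcal/mol (the methoxymethyl member) and +0.2 kcal/mol (the 3-furyl member); with its sign, the difference is -3.3 kcal/mol before and -3.5 kcal/mol after the change, 0.2 kcal/mol apart.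

Within the class (196 counted pairs from 185 reactions), one reaction energy shifts by 0.2 kcal/mol and a pair's difference by 0.2 kcal/mol (median sizes); in eight pairs out of ten the difference changes by 0.4 kcal/mol at most; ranking is possible in electronic energy for 145 pairs: in the zero-point-corrected energy the ranking comes out the same in 143, opposite in none, too close to call in 2; this pair is part of that count.

For one more pair from the class, the difference in electronic energy is kept as the estimate in the zero-point-corrected energy, with 0.4 kcal/mol either way covering eight cases out of ten; the lower member stays the lower in 143 of 145 pairs that can be ranked; for a single reaction energy the median shift, 0.2 kcal/mol, is not above the 0.2 kcal/mol by which a difference changes; the counts compare one setting with the other and give no verdict on the harmonic treatment.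

For this pair the rule is off by 0.2 kcal/mol, a miss within the 0.4 kcal/mol that covers eight pairs in ten; the ranking is the same both times: the 3-furyl member lies lower in electronic energy and in the zero-point-corrected energy.

How often such an estimate holds was counted on some computed cases of the class; for further cases it may hold less often.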